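How much does the barrier of this step depend on the level of theory, if the structures stay the same?

Let us begin with what stands on the page. On the left is `COCc1cccc[n:6]1`: its ring nitrogen, N6, has a ring carbon beside it, and that carbon carries a methoxymethyl group. The partner is `[CH2:1]1[O:9][O:8]1`, a three-membered ring made of the methylene carbon C1 and two oxygens, O8 and O9. The whole step is drawn as `COCc1cccc[n:6]1.[CH2:1]1[O:9][O:8]1>>COCc1cccc[n+:6]1[O-:9].[CH2:1]=[O:8]`. Read the two sides against each other. N6-O9 forms, O9-O8 breaks and O9-C1 breaks, while O8-C1 rises to a double bond. In the drawn product, N6 carries a formal positive charge and O9 a formal negative one.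

The step drawn here, read from left to right, is an oxidation of a pyridine at nitrogen to its N-oxide by a dioxirane.

The saddle point and the minima on both sides were optimised at B3LYP-D3(BJ)/def2-SVP, and every other level in this answer is a single point on those geometries. Three questions are open now. How high is the barrier at each level? How far does each value stand from the one at the geometry's own level? And what reaction energy goes with each?

What follows is electronic energy at B3LYP-D3(BJ)/def2-SVP in the gas phase, with each barrier counted from the separated molecules, wherever nothing else is named.

Start with the level that supplied the structures. To reach the saddle point, the two molecules have to pass a barrier of 7.9 kcal/mol above the separated molecules, in electronic energy at B3LYP-D3(BJ)/def2-SVP in the gas phase. Across the whole step the calculation has a reaction energy that comes to -36.5 kcal/mol between the separate, relaxed molecules of the two sides, in electronic energy at B3LYP-D3(BJ)/def2-SVP in the gas phase.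

Now let us go through the basis sets, one after another. What do we see at B3LYP-D3(BJ)/6-31G(d)? On the structures we already have, the step shows a barrier of 7.8 kcal/mol above the separated molecules, in electronic energy at B3LYP-D3(BJ)/6-31G(d)//B3LYP-D3(BJ)/def2-SVP in the gas phase. The two sides of the equation stand at a reaction energy that comes to -31.8 kcal/mol between the separate, relaxed molecules of the two sides, in electronic energy at B3LYP-D3(BJ)/6-31G(d)//B3LYP-D3(BJ)/def2-SVP in the gas phase. In electronic energy in the gas phase, the change from B3LYP-D3(BJ)/def2-SVP to B3LYP-D3(BJ)/6-31G(d)//B3LYP-D3(BJ)/def2-SVP moves the barrier, counted from the separated molecules, by 0.1 kcal/mol: the two values count as about the same.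

And with B3LYP-D3(BJ)/def2-TZVP? Here the calculation has a barrier of 8.8 kcal/mol above the separated molecules, in electronic energy at B3LYP-D3(BJ)/def2-TZVP//B3LYP-D3(BJ)/def2-SVP in the gas phase. For the overall step it comes to a reaction energy that comes to -34.5 kcal/mol between the separate, relaxed molecules of the two sides, in electronic energy at B3LYP-D3(BJ)/def2-TZVP//B3LYP-D3(BJ)/def2-SVP in the gas phase. In electronic energy in the gas phase, the change from B3LYP-D3(BJ)/def2-SVP to B3LYP-D3(BJ)/def2-TZVP//B3LYP-D3(BJ)/def2-SVP moves the barrier, counted from the separated molecules, by 0.9 kcal/mol: the two values count as about the same.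

Next, take B3LYP/6-31G(d) and ask the same two things of it. The saddle point now stands at a barrier of 11.9 kcal/mol above the separated molecules, in electronic energy at B3LYP/6-31G(d)//B3LYP-D3(BJ)/def2-SVP in the gas phase. The overall step has a reaction energy that comes to -31.4 kcal/mol between the separate, relaxed molecules of the two sides, in electronic energy at B3LYP/6-31G(d)//B3LYP-D3(BJ)/def2-SVP in the gas phase. In electronic energy in the gas phase, the change from B3LYP-D3(BJ)/def2-SVP to B3LYP/6-31G(d)//B3LYP-D3(BJ)/def2-SVP raises the barrier, counted from the separated molecules, by 4.0 kcal/mol.

That leaves a different name on the list, with two basis sets to go through. What does ωB97X-D/6-311+G(d,p) say of this saddle point? It gives a barrier of 14.4 kcal/mol above the separated molecules, in electronic energy at ωB97X-D/6-311+G(d,p)//B3LYP-D3(BJ)/def2-SVP in the gas phase. For the two sides it gives a reaction energy that comes to -33.7 kcal/mol between the separate, relaxed molecules of the two sides, in electronic energy at ωB97X-D/6-311+G(d,p)//B3LYP-D3(BJ)/def2-SVP in the gas phase. In electronic energy in the gas phase, the change from B3LYP-D3(BJ)/def2-SVP to ωB97X-D/6-311+G(d,p)//B3LYP-D3(BJ)/def2-SVP raises the barrier, counted from the separated molecules, by 6.5 kcal/mol.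

Finally, what stands at ωB97X-D/def2-TZVP? The same saddle point carries a barrier of 17.9 kcal/mol above the separated molecules, in electronic energy at ωB97X-D/def2-TZVP//B3LYP-D3(BJ)/def2-SVP in the gas phase. The overall step comes with a reaction energy that comes to -31.5 kcal/mol between the separate, relaxed molecules of the two sides, in electronic energy at ωB97X-D/def2-TZVP//B3LYP-D3(BJ)/def2-SVP in the gas phase. In electronic energy in the gas phase, the change from B3LYP-D3(BJ)/def2-SVP to ωB97X-D/def2-TZVP//B3LYP-D3(BJ)/def2-SVP raises the barrier, counted from the separated molecules, by 10.0 kcal/mol.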